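`C[Si-:9](C)[S@@H+:2]C1(c2ccc(Cl)cc2)CC1`

Two methyl groups sit on the silicon atom Si9, and next to it stands the sulfur atom S2, which carries the hydrogen H2 and a cyclopropane ring. The ring carbon bonded to S2 also bears a para-chlorophenyl group. The step as drawn is `C[Si-:9](C)[S@@H+:2]C1(c2ccc(Cl)cc2)CC1>>C[SiH:9](C)[S:2]C1(c2ccc(Cl)cc2)CC1`. The step drawn here, read from left to right, is a shift of a hydrogen from sulfur to silicon in the Lewis adduct of a silylene with a single thiol molecule, the second half of the insertion into the S-H bond, computed in the gas phase.

Take the left side first. The single molecule there, `C[Si-:9](C)[SH+:2]C1(c2ccc(Cl)cc2)CC1`, is drawn with separated formal charges: minus on Si9 and plus on S2. Si9 has three bonds in this drawing, and S2 has three as well, one of them to H2. The labelled drawing also marks S2 as a stereocentre. On the right stands a single molecule again, `C[SiH:9](C)[S:2]C1(c2ccc(Cl)cc2)CC1`, an isomer of the first, and it carries no formal charge. One bond is new on this side: Si9-H2 forms. One bond is gone: S2-H2 breaks. H2 is the one atom that changes its partner in the drawing. On the right, Si9 has four bonds and S2 has two, and the stereocentre mark on S2 is absent.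

For both reaction energies the reactant side's energy is taken off the product side's: a difference between the reactant and the product, each at its lowest located minimum; the geometries, the harmonic frequencies and the energies all come from one level, B3LYP-D3(BJ)/def2-SVP in the gas phase; the class is one in which one molecule becomes another. For this step the calculation gives a reaction energy of -53.2 kcal/mol in electronic energy and of -52.4 kcal/mol with zero-point energy: its correction is +0.8 kcal/mol. Zero-point energy is what vibrations hold even at absolute zero, and the correction is its change from the reactant side to the product side; no molecule is gained or lost here, so the correction reflects stiffer or softer vibrations, not more or fewer of them. Taking every class together, over 17,607 computed steps in which one molecule becomes another, none larger than 26 non-hydrogen atoms, 0.0 kcal/mol is the median correction, and from -0.9 kcal/mol to +1.9 kcal/mol lie four in five; a step of an unknown class can go by the rule by the count of molecules: its electronic reaction energy alone, with a margin of 1.9 kcal/mol. Among 141 counted steps of this class the median correction is +0.8 kcal/mol; +0.7 kcal/mol to +1.0 kcal/mol holds four in five; the step told here stands inside that range. For a further step of the class: add 0.8 kcal/mol to its electronic reaction energy to obtain the one with zero-point energy; margin 0.2 kcal/mol, that range's farthest reach from its median, which covers at least four in five of the counted steps; the margins told here describe the correction's spread, not the reaction energy's accuracy. Worked on this step, the rule by the count of molecules keeps -53.2 kcal/mol; the calculation has -52.4 kcal/mol; the two lie 0.8 kcal/mol apart, inside the count's margin of 1.9 kcal/mol. With the class's median, -53.2 kcal/mol plus 0.8 kcal/mol, the estimate for this step, -52.4 kcal/mol, meets the computed value to the tenth; of the two the class's rule lands nearer.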